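`C/[CH:8]=[N:5]\[C:2](C)(C)[C:3](N)=O`

C2 bears two methyl groups and the carboxamide carbon C3, and it is bonded to the imine nitrogen N5. N5 is double-bonded to C8, which bears one methyl group and one hydrogen. The reaction as drawn is `C/[CH:8]=[N:5]\[C:2](C)(C)[C:3](N)=O>>C/[CH:8]=[N+:5](/[C:3](N)=O)[C-:2](C)C`. The carboxamide group moves from C2 to N5: C3-N5 forms and C2-C3 breaks, in the same step. No atom enters or leaves. In the drawn product, N5 has a positive formal charge and C2 a negative one, while C8 stays double-bonded to N5. At the transition state, C2, C3 and N5 form a three-membered ring, and C8-N5 lies outside it.

The forecaster reasoned that a dipole of this kind would lie well above a neutral imine. The step should therefore be strongly uphill, and the transition state should resemble the product and come late on the path. The forecaster pictured a nucleophilic acyl transfer. The lone pair on N5 would attack the carbonyl carbon C3 and build the new bond. C2-C3 should break only once that bond was well developed, with the electron pair settling on C2. So C3-N5 should form earlier, and C2-C3 should break later. The forecaster expected a tetrahedral-like region around C3 ahead of the final stretching of the old bond, and that region would give the path two stages. The forecaster argued that the three-membered bridge, the lost conjugation of the amide and the separated charge would all push the barrier up.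

In the calculation, barriers are counted from the minimum at the reactant end of the path; unless something else is named they are given in electronic energy, in the gas phase, at B3LYP-D3(BJ)/def2-SVP. Charges are IAO charges and bond orders are Wiberg bond orders in the IAO basis. Where does the transition state lie? The transition state comes at 66% of the stretch of the path in which the bonds change. The blind forecast that the transition state would be late holds: judged by how far the bond changes have come, the transition state is late. Attention goes to C3, the atom that moves between C2 and N5. 66% into the stretch of the path in which the bonds change, the electronic energy at B3LYP-D3(BJ)/def2-SVP in the gas phase stands at 62.0 kcal/mol above the minimum at the reactant end of the path; C3-N5 is 1.53 Å long (bond order 0.74), C2-C3 is 1.89 Å long (0.42).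

How high is the transition state? The calculation gives a barrier in electronic energy above the minimum at the reactant end of the path at B3LYP-D3(BJ)/def2-SVP in the gas phase that comes to 62.0 kcal/mol. Beside it stands a barrier in electronic energy above the minimum at the reactant end of the path at ωB97M-V/def2-TZVP//B3LYP-D3(BJ)/def2-SVP in the gas phase that comes to 67.2 kcal/mol. For the height, the blind forecast of 55.0 kcal/mol for the barrier in electronic energy above the minimum at the reactant end of the path at B3LYP-D3(BJ)/def2-SVP in the gas phase lies 7.0 kcal/mol under the calculated value. On the form of the path, the blind forecast that the path would run in two stages does not hold: the path runs in one stage.

The two changing bonds at C3 can be followed separately. C3-N5 is half changed at 46% of the stretch of the path in which the bonds change, and C2-C3 is half changed at 64% of that stretch. At the transition state, C3-N5 is further along than C2-C3. The sequence: the blind forecast that C3-N5 would change before C2-C3 along the path has the numbers leaning its way: they put C3-N5 ahead, though not by enough on every measure for a firm call.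

C2 and C3 are the atoms to check next. 97% into the stretch of the path in which the bonds change, the electronic energy at B3LYP-D3(BJ)/def2-SVP in the gas phase stands at 55.0 kcal/mol above the minimum at the reactant end of the path; C3-N5 is 1.46 Å long (bond order 0.88), C2-C3 is 2.23 Å long (0.11). The point at 97% of that stretch is not the path's end: its energy stands 19.4 kcal/mol above the minimum at the product end of the path. The step comes with a 35.6 kcal/mol reaction energy in electronic energy between the minima at the two ends of the path at B3LYP-D3(BJ)/def2-SVP in the gas phase.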